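Reading this the way I read any substrate, I look at what hangs on each reacting atom: `C[C:5](=[O:6])/[CH:7]=[C:3](/c1ccncc1)[CH3:4]>>C/[C:5]([OH:6])=[CH:7]/[C:3](c1ccncc1)=[CH2:4]`. C5 is the carbonyl carbon. It bears O6 and a methyl group that stays out of the change, and it is joined to C7, a vinyl carbon with one hydrogen. C7 is double-bonded to C3, and C3 carries the pyridine ring and the methyl carbon C4. One hydrogen of that methyl carbon, H4, is the atom that changes partners: in the product it is bonded to O6. The bond H4-C4 breaks and the bond H4-O6 forms. C4-C3 rises to a double bond, C7-C5 rises to a double bond, C3-C7 drops to a single bond and C5-O6 drops to a single bond. The pyridine ring stays on C3 throughout.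

As drawn, from left to right, this step is a [1,5] sigmatropic shift of hydrogen from a methyl group, cis to the carbonyl group, to the oxygen of an enone or enal, giving a dienol.

The saddle point and the minima on both sides were optimised at B3LYP-D3(BJ)/def2-SVP, and every other level here is a single point on those geometries. What does this move of H4 cost at the level that found the geometry? Which way does the number shift at each other level, and by how much? The level is B3LYP-D3(BJ)/def2-SVP in the gas phase and the energies are given in electronic energy, unless something else is named; a barrier is counted from the reactant at its lowest located minimum.

Take the shifts one level at a time. To begin with, set against B3LYP-D3(BJ)/def2-SVP, M06-2X/6-311+G(d,p)//B3LYP-D3(BJ)/def2-SVP raises the barrier, counted from the reactant at its lowest located minimum, by 2.5 kcal/mol, both in electronic energy in the gas phase. Next, set against B3LYP-D3(BJ)/def2-SVP, ωB97X-D/6-311+G(d,p)//B3LYP-D3(BJ)/def2-SVP raises the barrier, counted from the reactant at its lowest located minimum, by 3.2 kcal/mol, both in electronic energy in the gas phase. Last, set against B3LYP-D3(BJ)/def2-SVP, ωB97X-D/def2-SVP//B3LYP-D3(BJ)/def2-SVP raises the barrier, counted from the reactant at its lowest located minimum, by 2.0 kcal/mol, both in electronic energy in the gas phase.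

Now the barriers themselves, starting from the geometry's own level. For the passage of H4 from C4 to O6, the calculation has a 26.6 kcal/mol barrier in electronic energy above the reactant at its lowest located minimum at B3LYP-D3(BJ)/def2-SVP in the gas phase. Then comes a 29.1 kcal/mol barrier in electronic energy above the reactant at its lowest located minimum at M06-2X/6-311+G(d,p)//B3LYP-D3(BJ)/def2-SVP in the gas phase. After that stands a 29.8 kcal/mol barrier in electronic energy above the reactant at its lowest located minimum at ωB97X-D/6-311+G(d,p)//B3LYP-D3(BJ)/def2-SVP in the gas phase. The series closes with a 28.6 kcal/mol barrier in electronic energy above the reactant at its lowest located minimum at ωB97X-D/def2-SVP//B3LYP-D3(BJ)/def2-SVP in the gas phase.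

Where does the dienol lie relative to the enone? At the geometry's own level, the step has a reaction energy in electronic energy between the reactant and the product, each at its lowest located minimum at B3LYP-D3(BJ)/def2-SVP in the gas phase that comes to 9.9 kcal/mol. Then comes a reaction energy in electronic energy between the reactant and the product, each at its lowest located minimum at M06-2X/6-311+G(d,p)//B3LYP-D3(BJ)/def2-SVP in the gas phase that comes to 7.6 kcal/mol. After that stands a reaction energy in electronic energy between the reactant and the product, each at its lowest located minimum at ωB97X-D/6-311+G(d,p)//B3LYP-D3(BJ)/def2-SVP in the gas phase that comes to 10.1 kcal/mol. The series closes with a reaction energy in electronic energy between the reactant and the product, each at its lowest located minimum at ωB97X-D/def2-SVP//B3LYP-D3(BJ)/def2-SVP in the gas phase that comes to 10.5 kcal/mol.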